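I start with the drawing and read it atom by atom: `C[C:9](C)(c1ccc(F)cc1)[C:3](=O)[N-:4][Cl:5]>>C[C:9](C)(c1ccc(F)cc1)[N:4]=[C:3]=O.[Cl-:5]`. On the left, C9 is a quaternary carbon. It carries two methyl groups and a phenyl ring with fluorine in the para position, and its fourth bond goes to C3. C3 is the carbonyl carbon. It holds its oxygen by a double bond and is joined to N4 by a single bond. N4 bears the formal negative charge and also carries Cl5. So the reacting core is one carbon with three carbon substituents, one carbonyl group, one charged nitrogen and one chlorine.

On the right, C9 sits on N4, N4 is double-bonded to C3, C3 keeps its oxygen by a double bond, and Cl5 stands alone as chloride with the negative charge. As drawn, from left to right, this step is a Hofmann rearrangement of an N-haloamide anion to an isocyanate and a halide ion.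

Now the bonds, one at a time. C9-N4 forms. C9-C3 breaks. N4-Cl5 breaks. C3-N4 rises to a double bond. The ring, the fluorine and the two methyl groups are drawn alike on both sides. I note that C9 changes partner, from C3 to N4, and keeps its three other substituents.

I fix my terms now. The level is B3LYP-D3(BJ)/ma-def2-SVP (with p functions on hydrogen) in a conductor-like polarizable continuum model of water, the energies are given in electronic energy and a barrier is counted from the minimum at the reactant end of the path, unless something else is named; the geometries were optimised in that medium too. Bond orders are Wiberg bond orders in the IAO basis.

I watch C9-N4, C9-C3 and N4-Cl5 from here on. At 2% of the stretch of the path in which the bonds change, the electronic energy at B3LYP-D3(BJ)/ma-def2-SVP (with p functions on hydrogen) in a conductor-like polarizable continuum model of water is 5.0 kcal/mol above the minimum at the reactant end of the path, with C9-N4 at 2.40 Å (bond order 0.03), C9-C3 at 1.62 Å (0.83), N4-Cl5 at 1.99 Å (0.82).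

Where does the transition state lie? The transition state lies at 28% of the stretch of the path in which the bonds change. How far have the bonds gone there in bond order? At the transition state the three forming and breaking bonds stand, on average, at 41% of their change in bond order; under 40% counts as early and over 60% as late, so it is central; the per cent of the stretch measures something else, the place on the way. Which has gone further there, N4-Cl5 or C9-N4? At the transition state, C9-N4 is less advanced than N4-Cl5.

How high is the transition state? The calculation gives a barrier of 13.6 kcal/mol in electronic energy above the minimum at the reactant end of the path at B3LYP-D3(BJ)/ma-def2-SVP (with p functions on hydrogen) in a conductor-like polarizable continuum model of water. Next to it stands a barrier of 22.4 kcal/mol in electronic energy above the minimum at the reactant end of the path at ωB97M-V/def2-TZVP//B3LYP-D3(BJ)/ma-def2-SVP (with p functions on hydrogen) in a conductor-like polarizable continuum model of water.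

Do N4-Cl5 and C9-N4 change together, or one after the other? Along the path N4-Cl5 changes before C9-N4. Where does each bond reach the midpoint of its change? N4-Cl5 reaches half of its change at 25% of the stretch of the path in which the bonds change, C9-C3 reaches half of its change at 31% of that stretch, and C9-N4 reaches half of its change at 60% of that stretch. The path runs in one stage.

I turn to C9-N4 once more, with C9-C3 and N4-Cl5 beside it. At 76% of the stretch of the path in which the bonds change, the electronic energy at B3LYP-D3(BJ)/ma-def2-SVP (with p functions on hydrogen) in a conductor-like polarizable continuum model of water is 19.0 kcal/mol below the minimum at the reactant end of the path, with C9-N4 at 1.72 Å (bond order 0.69), C9-C3 at 2.20 Å (0.08), N4-Cl5 at 3.00 Å (0.01). The point at 76% of that stretch is not the path's end: its energy stands 30.4 kcal/mol above the minimum at the product end of the path. The calculation finds a -49.4 kcal/mol reaction energy in electronic energy between the minima at the two ends of the path at B3LYP-D3(BJ)/ma-def2-SVP (with p functions on hydrogen) in a conductor-like polarizable continuum model of water. B3LYP-D3(BJ)/ma-def2-SVP puts this step's reaction energy too low: on the same geometries ωB97M-V/def2-TZVP gives -41.8 kcal/mol.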